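The bonds to be made and broken lie between the labelled atoms of `[CH:7]#[N+:9][NH-:5].C1CC[C:2](=[O:4])C1>>C1CC[C:2]2(C1)[NH:5][N:9]=[CH:7][O:4]2`. The step drawn here, read from left to right, is a 1,3-dipolar cycloaddition of a nitrile imine to a carbonyl group. On the left stand the nitrile imine, a chain of C7, N9 and N5, and cyclopentanone. C7 carries one hydrogen and a triple bond to N9; N9 bears the formal positive charge, and N5 bears the formal negative charge and one hydrogen. In cyclopentanone, a five-membered carbon ring, the carbonyl carbon C2 is double-bonded to O4 and joined to two methylene groups. On the right stands a single spiro molecule with no formal charges: C2 is shared by the cyclopentane ring and a second five-membered ring made up of C2, O4, C7, N9 and N5. C7-O4 and N5-C2 are the new bonds. O4-C2 drops to a single bond, and C7-N9 is a double bond in the product. No bond breaks outright as drawn. The geometries come from B3LYP-D3(BJ)/def2-SVP and stay the same at both levels; the comparison is of electronic energies in the gas phase; a reaction energy is the difference between the separate, relaxed molecules of the two sides. The reaction energy of this step is -47.3 kcal/mol at B3LYP-D3(BJ)/def2-SVP, -53.2 kcal/mol at ωB97M-V/def2-TZVP: a shift of -5.9 kcal/mol. Over 67 counted steps of this class, the median shift is -5.9 kcal/mol, with eight of ten between -7.6 kcal/mol and -4.9 kcal/mol; this step is among those counted and lies inside that span. Given a further step of the class, the estimate of the reaction energy at ωB97M-V/def2-TZVP is the value at B3LYP-D3(BJ)/def2-SVP less 5.9 kcal/mol, with a margin of 1.7 kcal/mol, that span's farthest reach from its median; the margin is on the shift between the two levels alone, not on how accurate either level is. Worked on this step, -47.3 kcal/mol less 5.9 kcal/mol makes -53.2 kcal/mol: the value at ωB97M-V/def2-TZVP, to the tenth.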